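A forecaster shown `C[C:7](=[O:4])[N:3](C1CCCC1)[SiH3:8]>>C/[C:7]([O:4][SiH3:8])=[N:3]\C1CCCC1` would begin with the silyl group on N3. As drawn, the reactant has Si8 bonded to N3, and N3 also carries a cyclopentyl group and C7. C7 in turn carries a methyl group and a double bond to O4. In the drawn product Si8 is bonded to O4, and C7 is joined to N3 by a double bond. Si8-O4 forms, Si8-N3 breaks, N3-C7 rises to a double bond and C7-O4 drops to a single bond. As drawn, from left to right, this step is a 1,3-shift of a silyl group from nitrogen to oxygen.

The forecaster pictured a transition state in which Si8 would bridge N3 and O4 at once. Silicon was thought to accommodate such bridging readily. The forecaster reasoned that the silyl group would stay bonded throughout, and that this would keep the barrier below that of any dissociative route. The forecaster judged that the methyl group and the cyclopentyl group would roughly cancel in their effects. The hydrogens on silicon were expected to give the bridged silicon no extra stabilization. The forecaster thought that closing the bridge and giving up part of the amide's stabilization would set the height of the barrier.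

The same reasoning went on to the place of the saddle point along the path. The forecaster argued that the affinity of silicon for oxygen and the lost amide stabilization should pull against each other. It concluded that the transition state should stand roughly midway. The forecaster expected both partial bonds to silicon to be stretched beyond their normal lengths. It reasoned that Si8-N3 should be a little shorter than Si8-O4 at the saddle, since the bond being broken should have the longer equilibrium length and should be still the more intact.

The calculation takes up the energies of the step next. Here the level is ωB97M-V/def2-TZVP//B3LYP-D3(BJ)/def2-SVP in the gas phase, energies are told in electronic energy with zero-point energy and a barrier is measured from the reactant at its lowest located minimum, save where something else is named. The two ends of the step are separated by a 1.8 kcal/mol reaction energy between the reactant and the product, each at its lowest located minimum, in electronic energy with zero-point energy at ωB97M-V/def2-TZVP//B3LYP-D3(BJ)/def2-SVP in the gas phase. Between them the path passes over a barrier of 9.6 kcal/mol above the reactant at its lowest located minimum, in electronic energy with zero-point energy at ωB97M-V/def2-TZVP//B3LYP-D3(BJ)/def2-SVP in the gas phase. The blind forecast of 24.0 kcal/mol for the barrier in electronic energy with zero-point energy above the reactant at its lowest located minimum at ωB97M-V/def2-TZVP//B3LYP-D3(BJ)/def2-SVP in the gas phase came out 14.4 kcal/mol too high.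

The saddle point itself is a true one, with a single imaginary frequency of 277i cm-1. On the nitrogen side the optimised structures run from an Si8-N3 distance of 1.80 Å at the reactant end of the path to an Si8-N3 distance of 2.03 Å at the transition state. For that bond, the forecast of 2.02 Å for Si8-N3 came out 0.01 Å too short, which counts as a hit. On the oxygen side the path pairs an Si8-O4 distance of 1.72 Å at the product end of the path with an Si8-O4 distance of 1.92 Å at the transition state. The forecast of 2.08 Å for Si8-O4 came out 0.16 Å too long. The guess that Si8-N3 would be shorter than Si8-O4 at the saddle did not hold.

The electronic side of the same structure comes next. By bond order is meant the Wiberg bond order in the IAO basis, by charge the IAO charge, at B3LYP-D3(BJ)/def2-SVP. The silyl silicon appears as Si8 with a charge of 0.73 e at the reactant end of the path and Si8 with a charge of 0.78 e at the transition state. The amide nitrogen appears as N3 with a charge of -0.44 e at the reactant end of the path and N3 with a charge of -0.36 e at the transition state. The carbonyl oxygen appears as O4 with a charge of -0.48 e at the reactant end of the path and O4 with a charge of -0.53 e at the transition state.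

The two bonds to silicon come out at the saddle point with an Si8-O4 bond order of 0.45 and an Si8-N3 bond order of 0.48. Within the amide frame the same structure has an N3-C7 bond order of 1.54 and a C7-O4 bond order of 1.29. Si8-O4 has covered 57% of the way to its product bond order. Si8-N3 has covered 45% of the way to its product bond order. On average the two forming and breaking bonds stand at 51% of their change in bond order, and the calculation adds a synchronicity of 0.88 at the transition state. Along the path the bonds change in one stage. Concerning the place of the saddle point along the path, the blind forecast that the transition state would be central holds: the saddle point is central.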